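Look at the two structures with nothing else in hand. On first seeing them the forecaster pictured a single pass in which a three-atom unit and a double bond would close a ring. Before we follow that thought, let us fix the names: partner A is `C=CC[N+:5](=[CH2:7])[O-:9]`, which bears N5, C7 and O9, and partner B is `C/[CH:3]=[CH:1]/C(F)(F)F`, which bears C1 and C3. In the drawn product, `C=CC[N:5]1[CH2:7][C@@H:1](C(F)(F)F)[C@H:3](C)[O:9]1`, you find a ring of five atoms made of N5, C7, C1, C3 and O9. Which bonds are new? C7-C1 forms and O9-C3 forms. The trifluoromethyl group stands on C1 and a methyl group stands on C3.

Now the reasoning toward the lengths. The forecaster mistook C7 for the nucleophilic end of partner A, which in a nitrone like this one is the oxygen, O9. It reasoned that the trifluoromethyl group would pull electron density out of the double bond, and concluded, probably wrongly, that C1 should be the electrophilic carbon of partner B, a role that more likely falls to the far carbon, C3. From its pairing of C7 with C1 the forecaster expected the carbon-carbon bond to run ahead of the carbon-oxygen bond. The forecaster thought that the methyl group on C3 would feed some electron density back and would get in the way of the oxygen, so that the carbon-oxygen bond should be delayed further. You would then expect C7-C1 to be the shorter of the two contacts at the saddle point and O9-C3 the longer.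

What about the height of the climb? The forecaster argued that the trifluoromethyl group should help the flow of electrons from partner A to partner B. It reasoned as well that a double bond with a substituent at each end would react less readily than a terminal one, and that counting from the complex would still keep the cost of bending both partners. Between these two pulls the forecaster guessed a middling value.

And the place of the saddle point on the path? The forecaster judged that both new bonds would still be long there and that the carbons of the double bond would be only mildly pyramidal. It concluded that the saddle point should lie on the reactant side.

Now to the calculation, starting with the geometry. The reacting atoms form a ring of five atoms at the saddle point, in the endo arrangement. Endo and exo go by the alkene's methyl group here, and not by its trifluoromethyl group. Take the carbon-carbon contact: the optimised structure has a C7-C1 distance of 2.23 Å at the transition state. On this contact, the forecast of 2.15 Å for C7-C1 was 0.08 Å too short, which counts as a hit. How long is the other contact? There the saddle point shows an O9-C3 distance of 2.05 Å. The forecast of 2.30 Å for O9-C3 was 0.25 Å too long. For scale, the finished ring has a C7-C1 distance of 1.54 Å at the product end of the path and an O9-C3 distance of 1.43 Å.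

How far have the two bonds come in electronic terms? A word on definitions: by bond order is meant the Wiberg bond order in the IAO basis, by charge the IAO charge, at B3LYP-D3(BJ)/def2-SVP. With that settled, C7-C1 stands at 38% of its change in bond order at the transition state, and O9-C3 stands at 39% of its change in bond order. You can also ask how the two changes relate along the whole path, and here along the path O9-C3 and C7-C1 change together. The calculation assigns a synchronicity of 0.98 at the transition state. Where on the path does that put the saddle point? The blind forecast that the transition state would be early holds: the transition state is early.

What does it cost each molecule to reach this geometry? Here we need a convention for energies: barriers are counted from the complex of the two partners; unless something else is named they are given in electronic energy, in the gas phase, at ωB97M-V/def2-TZVP//B3LYP-D3(BJ)/def2-SVP. Bending the first molecule into its shape at the saddle point takes an electronic distortion energy of partner A of 14.4 kcal/mol at B3LYP-D3(BJ)/def2-SVP in the gas phase. The second molecule needs an electronic distortion energy of partner B of 12.5 kcal/mol at B3LYP-D3(BJ)/def2-SVP in the gas phase. Against these stands an electronic interaction energy of -21.0 kcal/mol between the two distorted partners at the transition state at B3LYP-D3(BJ)/def2-SVP in the gas phase.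

Then the two ends of the path: the ring closure comes with a reaction energy in electronic energy between the minima at the two ends of the path at ωB97M-V/def2-TZVP//B3LYP-D3(BJ)/def2-SVP in the gas phase that comes to -28.1 kcal/mol.

That leaves the climb itself. How high is it? The computed path has an 18.5 kcal/mol barrier in electronic energy above the complex of the two partners at ωB97M-V/def2-TZVP//B3LYP-D3(BJ)/def2-SVP in the gas phase. As to this height, the blind forecast of 15.5 kcal/mol for the barrier in electronic energy above the complex of the two partners at ωB97M-V/def2-TZVP//B3LYP-D3(BJ)/def2-SVP in the gas phase was 3.0 kcal/mol too low.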